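In `COC(=O)[N-:3][N+:8](C)=[CH2:6].CC(C)[C:7]#[CH:2]>>COC(=O)[N:3]1[N:8](C)[CH2:6][C:7](C(C)C)=[CH:2]1` two bonds have to be made, C6-C7 and N3-C2. C6-N8 drops to a single bond, and C7-C2 drops to a double bond. One reactant, `[CH2:6]=[N+:8](C)[N-:3]C(=O)OC`, carries the ester group on N3, which bears a formal negative charge, and the methyl group on N8, which bears a formal positive charge. The other, `[CH:2]#[C:7]C(C)C`, has the isopropyl group on C7 and a terminal carbon, C2. The methylene carbon C6 meets the isopropyl-bearing C7, while N3 meets C2. The product, `COC(=O)N1C=C(C(C)C)CN1C`, contains a five-membered ring with two adjacent nitrogen atoms.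

As drawn, from left to right, this step is a 1,3-dipolar cycloaddition of an azomethine imine to an alkyne.

How high is the barrier of this step? And what becomes of that number when the kind of energy or the level of theory is changed? Unless something else is named, barriers are counted from the separated molecules and given in electronic energy, in the gas phase, at ωB97M-V/def2-TZVP//B3LYP-D3(BJ)/def2-SVP. The calculation gives a barrier of 7.9 kcal/mol at ωB97M-V/def2-TZVP//B3LYP-D3(BJ)/def2-SVP in the gas phase, in electronic energy, above the separated molecules.

What happens to this number once the motion of the nuclei enters? Zero-point energy comes in next, and the computed value is a barrier of 9.0 kcal/mol at ωB97M-V/def2-TZVP//B3LYP-D3(BJ)/def2-SVP in the gas phase, in electronic energy with zero-point energy, above the separated molecules. For the functional used to optimise the geometries, at B3LYP-D3(BJ)/def2-SVP in the gas phase, electronic energy with zero-point energy in place of electronic energy raises the barrier, counted from the separated molecules, by 1.1 kcal/mol. Enthalpy is the next kind of energy, with a barrier of 8.6 kcal/mol at ωB97M-V/def2-TZVP//B3LYP-D3(BJ)/def2-SVP in the gas phase, in enthalpy, above the separated molecules. The corresponding comparison is this: at B3LYP-D3(BJ)/def2-SVP in the gas phase, enthalpy in place of electronic energy moves the barrier, counted from the separated molecules, by 0.7 kcal/mol: the two values count as about the same.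

The free energy of activation is the difference in Gibbs free energy between the saddle point and the separated reactants, each taken in its standard state. The harmonic treatment gives a barrier of 21.9 kcal/mol at ωB97M-V/def2-TZVP//B3LYP-D3(BJ)/def2-SVP in the gas phase, in free energy (harmonic, 1 atm), above the separated molecules, and at B3LYP-D3(BJ)/def2-SVP in the gas phase, free energy (harmonic, 1 atm) in place of electronic energy raises the barrier, counted from the separated molecules, by 14.0 kcal/mol. Treating the low modes after Grimme leads to a barrier of 22.5 kcal/mol at ωB97M-V/def2-TZVP//B3LYP-D3(BJ)/def2-SVP in the gas phase, in free energy (low modes after Grimme, 1 atm), above the separated molecules, and at B3LYP-D3(BJ)/def2-SVP in the gas phase, free energy (low modes after Grimme, 1 atm) in place of electronic energy raises the barrier, counted from the separated molecules, by 14.6 kcal/mol. The standard state is the last setting to vary. The harmonic treatment then comes to a barrier of 20.0 kcal/mol at ωB97M-V/def2-TZVP//B3LYP-D3(BJ)/def2-SVP in the gas phase, in free energy (harmonic, 1 M), above the separated molecules, and at B3LYP-D3(BJ)/def2-SVP in the gas phase, free energy (harmonic, 1 M) in place of electronic energy raises the barrier, counted from the separated molecules, by 12.1 kcal/mol. With the low modes after Grimme, the calculation has a barrier of 20.6 kcal/mol at ωB97M-V/def2-TZVP//B3LYP-D3(BJ)/def2-SVP in the gas phase, in free energy (low modes after Grimme, 1 M), above the separated molecules, and at B3LYP-D3(BJ)/def2-SVP in the gas phase, free energy (low modes after Grimme, 1 M) in place of electronic energy raises the barrier, counted from the separated molecules, by 12.7 kcal/mol.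

What does the choice of functional and basis set do, with the structures held fixed? In the calculation, on the geometries optimised at B3LYP-D3(BJ)/def2-SVP, the saddle point's and those of the minima on both sides, the barrier in electronic energy above the separated molecules in the gas phase comes to 2.8 kcal/mol at B3LYP-D3(BJ)/def2-SVP, 2.7 kcal/mol at B3LYP-D3(BJ)/6-31G(d), 5.6 kcal/mol at PBE0-D3(BJ)/def2-TZVP, 7.7 kcal/mol at ωB97X-D/6-311+G(d,p) and 7.9 kcal/mol at ωB97M-V/def2-TZVP. Keeping the functional and changing the basis set, from B3LYP-D3(BJ)/def2-SVP to B3LYP-D3(BJ)/6-31G(d)//B3LYP-D3(BJ)/def2-SVP the barrier, counted from the separated molecules, moves by 0.1 kcal/mol: the two values count as about the same; both barriers are in electronic energy in the gas phase. With another functional and basis set, from B3LYP-D3(BJ)/def2-SVP to PBE0-D3(BJ)/def2-TZVP//B3LYP-D3(BJ)/def2-SVP the barrier, counted from the separated molecules, rises by 2.8 kcal/mol; both barriers are in electronic energy in the gas phase. For the next alternative, from B3LYP-D3(BJ)/def2-SVP to ωB97X-D/6-311+G(d,p)//B3LYP-D3(BJ)/def2-SVP the barrier, counted from the separated molecules, rises by 4.9 kcal/mol; both barriers are in electronic energy in the gas phase.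

Where does the step lead? The path has a -60.4 kcal/mol reaction energy at ωB97M-V/def2-TZVP//B3LYP-D3(BJ)/def2-SVP in the gas phase, in electronic energy, between the minima at the two ends of the path. The calculation also gives a -60.8 kcal/mol reaction energy at B3LYP-D3(BJ)/def2-SVP in the gas phase, in electronic energy, between the minima at the two ends of the path.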